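`CCC[C:3]#[N+:8][S-:9].c1cc([CH:6]=[CH2:1])cs1`

Let us read the board. One molecule carries a propyl group on C3; C3 is tied to N8, which has a positive formal charge, and N8 is tied to S9, which has a negative one. The other molecule has a vinyl group on a thiophene ring; C6 bears the ring and C1 is the methylene end. Written out, the step is `CCC[C:3]#[N+:8][S-:9].c1cc([CH:6]=[CH2:1])cs1>>CCC[C:3]1=[N:8][S:9][C@H:6](c2ccsc2)[CH2:1]1`.

As drawn, from left to right, this step is a 1,3-dipolar cycloaddition of a nitrile sulfide to an alkene.

We mark the new bonds on the drawing: C3-C1 forms and S9-C6 forms. C1-C6 drops to a single bond, and C3-N8 drops to a double bond. The product carries a new ring of five atoms.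

What should we look for in the height of the barrier? The forecaster reasoned that the propyl group would add only slightly to the reactivity of the dipole. It reasoned that the thienyl group would narrow the frontier orbital gap of the alkene and make it a good partner. The forecaster judged the barrier from these two groups. For the reaction energy, the forecaster reasoned that two new single bonds would replace a pi bond and the weak bonding of a fragile dipole. It expected the lost conjugation between vinyl group and thiophene to cost something. It also expected the step to release energy on balance.

Let us fix the count: unless something else is named, an energy here is an electronic energy at ωB97M-V/def2-TZVP on geometries from B3LYP-D3(BJ)/def2-SVP in the gas phase, and a barrier is counted from the separated molecules. The calculation gives a barrier of 9.0 kcal/mol in electronic energy above the separated molecules at ωB97M-V/def2-TZVP//B3LYP-D3(BJ)/def2-SVP in the gas phase. The blind forecast of 9.0 kcal/mol for the barrier in electronic energy above the separated molecules at ωB97M-V/def2-TZVP//B3LYP-D3(BJ)/def2-SVP in the gas phase came out exactly right, which counts as a hit.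

Now we walk through the kinds of energy for this same saddle point. Zero-point energy is the vibrational energy that a molecule keeps even in the lowest level of each of its modes. With that term included, we have a barrier of 9.7 kcal/mol in electronic energy with zero-point energy above the separated molecules at ωB97M-V/def2-TZVP//B3LYP-D3(BJ)/def2-SVP in the gas phase. Next comes a barrier of 9.4 kcal/mol in enthalpy above the separated molecules at ωB97M-V/def2-TZVP//B3LYP-D3(BJ)/def2-SVP in the gas phase. The following line on the board is a barrier of 21.6 kcal/mol in free energy (harmonic, 1 atm) above the separated molecules at ωB97M-V/def2-TZVP//B3LYP-D3(BJ)/def2-SVP in the gas phase. Treating the low modes after Grimme, we write a barrier of 23.1 kcal/mol in free energy (low modes after Grimme, 1 atm) above the separated molecules at ωB97M-V/def2-TZVP//B3LYP-D3(BJ)/def2-SVP in the gas phase. Switching the standard state in the harmonic treatment, we reach a barrier of 19.7 kcal/mol in free energy (harmonic, 1 M) above the separated molecules at ωB97M-V/def2-TZVP//B3LYP-D3(BJ)/def2-SVP in the gas phase. The Grimme treatment in that standard state gives a barrier of 21.2 kcal/mol in free energy (low modes after Grimme, 1 M) above the separated molecules at ωB97M-V/def2-TZVP//B3LYP-D3(BJ)/def2-SVP in the gas phase.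

Where do we start counting? The path itself begins at a complex of the two molecules, and from that minimum we find a barrier of 18.6 kcal/mol in electronic energy above the complex of the two partners at ωB97M-V/def2-TZVP//B3LYP-D3(BJ)/def2-SVP in the gas phase. From the same complex, the free energy gives a barrier of 18.7 kcal/mol in free energy (harmonic, 1 atm) above the complex of the two partners at ωB97M-V/def2-TZVP//B3LYP-D3(BJ)/def2-SVP in the gas phase. Counted from the complex of the two partners the barrier in electronic energy at B3LYP-D3(BJ)/def2-SVP in the gas phase is 11.6 kcal/mol higher than counted from the separated molecules. Keep basis-set superposition in mind: with a double-zeta basis, partners that sit close use each other's basis functions, so the complex and the saddle point both come out a few kcal/mol too low relative to the separated molecules.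

Where does the step lead? The separate molecules give a reaction energy of -48.7 kcal/mol in electronic energy between the separate, relaxed molecules of the two sides at ωB97M-V/def2-TZVP//B3LYP-D3(BJ)/def2-SVP in the gas phase. The blind forecast of -52.0 kcal/mol for the reaction energy in electronic energy between the separate, relaxed molecules of the two sides at ωB97M-V/def2-TZVP//B3LYP-D3(BJ)/def2-SVP in the gas phase came out 3.3 kcal/mol too low. The path gives a reaction energy of -39.1 kcal/mol in electronic energy between the minima at the two ends of the path at ωB97M-V/def2-TZVP//B3LYP-D3(BJ)/def2-SVP in the gas phase. The geometry level gives a reaction energy of -30.2 kcal/mol in electronic energy between the minima at the two ends of the path at B3LYP-D3(BJ)/def2-SVP in the gas phase.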